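The forecaster pictured a linear three-atom dipole and an aryl-substituted alkyne side by side. The step itself is `[CH:9]#[N+:5][CH2-:6].COc1cccc([C:8]#[CH:4])c1>>COc1cccc([C:8]2=[CH:4][CH:9]=[N:5][CH2:6]2)c1`. The step drawn here, read from left to right, is a 1,3-dipolar cycloaddition of a nitrile ylide to an alkyne. Partner A is `[CH:9]#[N+:5][CH2-:6]`, which bears N5, C6 and C9, and partner B is `[CH:4]#[C:8]c1cccc(OC)c1`, which bears C4 and C8. In partner A, C6 carries the formal negative charge, N5 carries the formal positive charge, and C9 is the terminal carbon triply bonded to N5. In partner B, C4 is the terminal alkyne carbon and C8 bears the methoxyphenyl ring. Two new bonds must form, C9-C4 and C6-C8. The product holds a five-membered ring.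

The forecaster reasoned that nitrile ylides stood among the most reactive dipoles because their frontier orbital lay very high. It thought the methoxy group would not help much, while the aryl conjugation would still lower the empty orbital of the alkyne. It expected the barrier above the pre-reactive complex to be paid in the bending of the dipole and the alkyne out of linearity. The forecaster judged C6 to be the most nucleophilic site (probably mistakenly, as in a simple nitrile ylide that is usually the nitrile carbon, here C9), so in its view the bond from C6 to C8 should be the more advanced of the two. The bond from C9 to C4 would trail it. The forecaster reasoned that the step would be strongly exergonic and the dipole very reactive, so the transition state should lie early. It expected both forming bonds to be still long there.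

The calculation locates a saddle point with a single imaginary frequency of 411i cm-1, and along the path the bonds change in one stage. The optimised structure has a C9-C4 distance of 2.34 Å at the transition state; the forecast of 2.50 Å for C9-C4 is 0.16 Å longer than the calculated value. For the other forming bond it has a C6-C8 distance of 2.55 Å; the forecast of 2.25 Å for C6-C8 is 0.30 Å shorter than the calculated value. The closed ring has a C9-C4 distance of 1.46 Å at the product end of the path and a C6-C8 distance of 1.51 Å.

Lengths give one view of the saddle point, and electron counts between atoms give another. By bond order is meant the Wiberg bond order in the IAO basis, by charge the IAO charge, at B3LYP-D3(BJ)/def2-SVP. The two forming bonds appear as C9-C4 with a bond order of 0.26 at the transition state and C6-C8 with a bond order of 0.18. Beside them stand C4-C8 with a bond order of 2.58 and N5-C6 with a bond order of 1.50. C9-C4 has covered 23% of the way to its product bond order, and C6-C8 has covered 17% of the way to its product bond order. The forecast that C6-C8 would be the more advanced bond does not hold: C9-C4 is ahead. On average the two forming bonds stand at 20% of their change in bond order, with a synchronicity of 0.87 at the transition state. As for the look of the saddle point, the blind forecast that the transition state would be early holds: the saddle point is early. In the motion across it, C9-C4 makes up 61% of the stretching of the two forming bonds in the imaginary mode, and C6-C8 makes up 39% of the stretching of the two forming bonds in the imaginary mode.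

What of the charges on the atoms that join? The calculation has -0.22 e on C9 at the reactant end of the path and -0.11 e on C9 at the transition state. The methylene end, C6, goes from -0.27 e on C6 at the reactant end of the path to -0.22 e on C6 at the transition state. How do the frontier orbitals of the partners face each other? Partner A has the HOMO of partner A at -5.8 eV at B3LYP-D3(BJ)/def2-SVP and the LUMO of partner A at -0.5 eV at B3LYP-D3(BJ)/def2-SVP. Partner B has the HOMO of partner B at -6.2 eV at B3LYP-D3(BJ)/def2-SVP and the LUMO of partner B at -1.0 eV at B3LYP-D3(BJ)/def2-SVP. The gap from the HOMO of partner A to the LUMO of partner B at B3LYP-D3(BJ)/def2-SVP, 4.7 eV, is smaller than the gap from the HOMO of partner B to the LUMO of partner A at B3LYP-D3(BJ)/def2-SVP, 5.7 eV.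

The energies come next. Energies are given in free energy (low modes after Grimme, 1 atm) at ωB97M-V/def2-TZVP//B3LYP-D3(BJ)/def2-SVP in the gas phase, unless something else is named, and a barrier is counted from the complex of the two partners. For the whole step the calculation records a reaction energy in free energy (low modes after Grimme, 1 atm) between the minima at the two ends of the path at ωB97M-V/def2-TZVP//B3LYP-D3(BJ)/def2-SVP in the gas phase that comes to -84.0 kcal/mol. How much does each partner pay for its shape at the saddle point? The electronic distortion energy of partner A at B3LYP-D3(BJ)/def2-SVP in the gas phase, 10.0 kcal/mol, is larger than that of partner B, 6.0 kcal/mol. The 10.0 kcal/mol of electronic energy to distort partner A, the 6.0 kcal/mol of electronic energy to distort partner B and the electronic interaction energy of -9.9 kcal/mol between them add up to the barrier of 6.1 kcal/mol in electronic energy above the separated molecules at B3LYP-D3(BJ)/def2-SVP in the gas phase.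

The remaining question is the height of the step itself. The calculation arrives at a 14.1 kcal/mol barrier in free energy (low modes after Grimme, 1 atm) above the complex of the two partners at ωB97M-V/def2-TZVP//B3LYP-D3(BJ)/def2-SVP in the gas phase. The blind forecast of 14.0 kcal/mol for the barrier in free energy (low modes after Grimme, 1 atm) above the complex of the two partners at ωB97M-V/def2-TZVP//B3LYP-D3(BJ)/def2-SVP in the gas phase lies 0.1 kcal/mol under the calculated value and counts as a hit.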